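`Br[C:8]([CH:9]=[CH2:4])=[CH2:1].O=C/[CH:3]=[CH:2]/c1ccco1`

As drawn, a bromine atom sits on C8 of one partner, while the other partner has a formyl group on C3 and a furan ring on C2: `Br[C:8]([CH:9]=[CH2:4])=[CH2:1].O=C/[CH:3]=[CH:2]/c1ccco1>>O=C[C@@H:3]1[CH2:1][C:8](Br)=[CH:9][CH2:4][C@H:2]1c1ccco1`.

As drawn, from left to right, this step is a Diels-Alder reaction.

The first reactant, `[CH2:4]=[CH:9][C:8](=[CH2:1])Br`, is the diene: a chain of four carbons in which the double bonds C8-C1 and C4-C9 are joined by the single bond C9-C8, with a methylene group at each end, C1 and C4. The second reactant, `O=C/[CH:3]=[CH:2]/c1ccco1`, is an aldehyde whose double bond C2-C3 is drawn trans, with the formyl group and the furan ring on opposite sides of it. The product side holds one molecule, `O=C[C@@H]1CC(Br)=CC[C@H]1c1ccco1`, a six-membered carbon ring that contains every labelled atom of the step.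

Two bonds form, C4-C2 and C1-C3, and both join one reactant to the other. Of the two ways of pairing the chain ends with the carbons of C2-C3, the drawing has C1 with C3 and C4 with C2. One ring atom, C1, therefore separates the bromine-bearing C8 from the formyl-bearing C3. The bonds C8-C1, C4-C9 and C2-C3 each drop to a single bond, and C9-C8 rises to a double bond. No atom leaves either molecule. The product is drawn with a defined configuration at C3 and at C2.

In this class two molecules become one; the level is B3LYP-D3(BJ)/def2-SVP in the gas phase, for geometries and harmonic frequencies too; both reaction energies are taken between the separate, relaxed molecules of the two sides, the reactant side's energy being taken off the product side's; 298.15 K, every species an ideal gas at 1 atm. This step has an electronic reaction energy of -38.8 kcal/mol; in free energy it stands at -20.3 kcal/mol: a correction of +18.5 kcal/mol. By itself the entropy term is +14.7 kcal/mol: of two molecules' translation and rotation only one molecule's is left in the product; the rest of the correction, +3.8 kcal/mol, is zero-point energy and thermal enthalpy. For the 22,021 computed steps of whatever class in which two molecules become one, the largest with 28 non-hydrogen atoms, the correction has a median of +18.1 kcal/mol, and four in five lie between +16.1 kcal/mol and +19.7 kcal/mol; so a step of no known class is estimated by its electronic reaction energy plus 18.1 kcal/mol, with 2.0 kcal/mol as the margin. That count is mostly of cycloadditions, though, and a whole class of any kind can lie outside its margin, often at about 15 kcal/mol. In this one class 4,078 steps are counted: median correction +18.9 kcal/mol, four fifths of them between +17.3 kcal/mol and +19.7 kcal/mol; this step lies inside that range. The class's rule gives a further step's reaction energy in free energy as its electronic reaction energy plus 18.9 kcal/mol, give or take 1.6 kcal/mol, that range's farthest reach from its median; the two margins come from how far the corrections scatter; the error of the level itself is in neither. This step by the coarser rule: -20.7 kcal/mol, against -20.3 kcal/mol from the calculation, a gap of 0.4 kcal/mol, inside that rule's margin of 2.0 kcal/mol. With the class's median instead, -38.8 kcal/mol plus 18.9 kcal/mol makes -19.9 kcal/mol, 0.4 kcal/mol away from the computed -20.3 kcal/mol, inside the class's margin of 1.6 kcal/mol; the two estimates are equally close.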